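`CC(=O)O[C:1]([CH:6]=[CH2:7])=[CH2:9].FC[CH:4]=[O:5]`

Look at the groups around the reacting atoms. C1 carries the ester group and sits between C6 and C9, while C4, the aldehyde carbon, carries the fluoromethyl group and a double bond to O5. The step as drawn is `CC(=O)O[C:1]([CH:6]=[CH2:7])=[CH2:9].FC[CH:4]=[O:5]>>CC(=O)O[C:1]1=[CH:6][CH2:7][C@@H:4](CF)[O:5][CH2:9]1`. Which bonds must change? C7-C4 forms, C9-O5 forms, C1-C6 rises to a double bond, and C1-C9, C6-C7 and C4-O5 drop to single bonds. The product holds a ring of six atoms. The step drawn here, read from left to right, is a hetero-Diels-Alder reaction of a diene with a heterodienophile.

How high should the climb be? The forecaster reasoned that the ester group should push electron density into the diene. It thought the fluoromethyl group should make the aldehyde a better acceptor. It judged the polarization at C9 and O5 to be imperfectly matched. And how much energy should the step release? The forecaster reasoned that pi bonds would trade for single bonds and that a strong carbon-oxygen bond would help. It thought the strong carbonyl pi bond would make the drive smaller than in an all-carbon case.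

Now to the calculation. Unless something else is named, barriers are counted from the separated molecules and given in electronic energy, in the gas phase, at ωB97M-V/def2-TZVP//B3LYP-D3(BJ)/def2-SVP. For this saddle point you get a 22.3 kcal/mol barrier in electronic energy above the separated molecules at ωB97M-V/def2-TZVP//B3LYP-D3(BJ)/def2-SVP in the gas phase. Concerning the barrier, the blind forecast of 22.0 kcal/mol for the barrier in electronic energy above the separated molecules at ωB97M-V/def2-TZVP//B3LYP-D3(BJ)/def2-SVP in the gas phase turned out 0.3 kcal/mol too low, which counts as a hit.

What happens when you change the kind of energy? Next comes a 24.7 kcal/mol barrier in electronic energy with zero-point energy above the separated molecules at ωB97M-V/def2-TZVP//B3LYP-D3(BJ)/def2-SVP in the gas phase. The enthalpy entry is a 23.6 kcal/mol barrier in enthalpy above the separated molecules at ωB97M-V/def2-TZVP//B3LYP-D3(BJ)/def2-SVP in the gas phase. The free energy of activation is the gap in free energy between the saddle point and the starting molecules, with the thermal terms included. Here you find a 38.4 kcal/mol barrier in free energy (harmonic, 1 atm) above the separated molecules at ωB97M-V/def2-TZVP//B3LYP-D3(BJ)/def2-SVP in the gas phase. Treating the low modes gives a 38.7 kcal/mol barrier in free energy (low modes after Grimme, 1 atm) above the separated molecules at ωB97M-V/def2-TZVP//B3LYP-D3(BJ)/def2-SVP in the gas phase. The change of standard state brings a 36.5 kcal/mol barrier in free energy (harmonic, 1 M) above the separated molecules at ωB97M-V/def2-TZVP//B3LYP-D3(BJ)/def2-SVP in the gas phase. Its counterpart for the treated low modes is a 36.8 kcal/mol barrier in free energy (low modes after Grimme, 1 M) above the separated molecules at ωB97M-V/def2-TZVP//B3LYP-D3(BJ)/def2-SVP in the gas phase.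

Now keep the geometries and vary the method. On the geometries optimised at B3LYP-D3(BJ)/def2-SVP, the saddle point's and those of the minima on both sides, the barrier in electronic energy above the separated molecules in the gas phase comes to 15.9 kcal/mol at B3LYP-D3(BJ)/def2-SVP, 15.0 kcal/mol at B3LYP-D3(BJ)/6-31G(d), 22.3 kcal/mol at M06-2X/def2-TZVP, 17.5 kcal/mol at PBE0-D3(BJ)/def2-TZVP and 22.3 kcal/mol at ωB97M-V/def2-TZVP. Take the shifts in turn. Going from B3LYP-D3(BJ)/def2-SVP to B3LYP-D3(BJ)/6-31G(d)//B3LYP-D3(BJ)/def2-SVP, in electronic energy in the gas phase, moves the barrier, counted from the separated molecules, by 0.9 kcal/mol: the two values count as about the same. Next, going from B3LYP-D3(BJ)/def2-SVP to M06-2X/def2-TZVP//B3LYP-D3(BJ)/def2-SVP, in electronic energy in the gas phase, raises the barrier, counted from the separated molecules, by 6.4 kcal/mol. Then, going from B3LYP-D3(BJ)/def2-SVP to PBE0-D3(BJ)/def2-TZVP//B3LYP-D3(BJ)/def2-SVP, in electronic energy in the gas phase, raises the barrier, counted from the separated molecules, by 1.6 kcal/mol.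

Solvent comes last. Going from the gas phase to a conductor-like polarizable continuum model of acetonitrile at B3LYP-D3(BJ)/def2-SVP, in electronic energy, raises the barrier, counted from the separated molecules, by 1.1 kcal/mol. Next, going from the gas phase to the SMD (solvation model based on density) continuum model of acetonitrile at B3LYP-D3(BJ)/def2-SVP, in electronic energy, moves the barrier, counted from the separated molecules, by 0.5 kcal/mol: the two values count as about the same. Then, going from the gas phase to a conductor-like polarizable continuum model of toluene at B3LYP-D3(BJ)/def2-SVP, in electronic energy, moves the barrier, counted from the separated molecules, by 0.6 kcal/mol: the two values count as about the same. Finally, going from the gas phase to the SMD (solvation model based on density) continuum model of toluene at B3LYP-D3(BJ)/def2-SVP, in electronic energy, moves the barrier, counted from the separated molecules, by 0.3 kcal/mol: the two values count as about the same.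

Where does the step lead? The path ends with a reaction energy that comes to -25.3 kcal/mol in electronic energy between the minima at the two ends of the path at ωB97M-V/def2-TZVP//B3LYP-D3(BJ)/def2-SVP in the gas phase. The geometry's own method gives a reaction energy that comes to -24.1 kcal/mol in electronic energy between the minima at the two ends of the path at B3LYP-D3(BJ)/def2-SVP in the gas phase. The calculation also has a reaction energy that comes to -31.0 kcal/mol in electronic energy between the separate, relaxed molecules of the two sides at ωB97M-V/def2-TZVP//B3LYP-D3(BJ)/def2-SVP in the gas phase. The blind forecast of -24.0 kcal/mol for the reaction energy in electronic energy between the separate, relaxed molecules of the two sides at ωB97M-V/def2-TZVP//B3LYP-D3(BJ)/def2-SVP in the gas phase turned out 7.0 kcal/mol too high.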